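`FC(F)(F)O/[CH:1]=[CH:4]/[CH:7]=[CH:3]\[CH:9]=[CH2:2]`

One new bond has to be made here: C2-C1 forms, joining the two ends of an open chain of six carbons. Nothing is broken outright. The rest is a reshuffle of the double bonds along the chain. C2-C9 drops to a single bond, C3-C7 drops to a single bond, and C4-C1 drops to a single bond. In between, C9-C3 rises to a double bond and C7-C4 rises to a double bond.

The starting material is the triene `C=C/C=C\C=C\OC(F)(F)F`, written with its labels as `FC(F)(F)O/[CH:1]=[CH:4]/[CH:7]=[CH:3]\[CH:9]=[CH2:2]`. C1 carries the trifluoromethoxy group and C2 is the plain methylene end. The middle double bond, C3-C7, is drawn cis, so the two chain ends lie on the same side of it. The product is `FC(F)(F)O[C@H:1]1[CH:4]=[CH:7][CH:3]=[CH:9][CH2:2]1`, a six-membered ring with two double bonds next to each other, and C1 has become a stereocentre that still holds the oxygen substituent.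

For somebody who wants to plan around this ring closure, two questions are open. How high is the barrier? And how does the figure differ from one level of theory to another, when the structures themselves are left untouched? The saddle point and the minima on both sides were optimised at B3LYP-D3(BJ)/def2-SVP in the gas phase, and every other level was applied as a single point to those structures.

A word on conventions comes in at this point: unless something else is named, an energy here is an electronic energy at B3LYP-D3(BJ)/def2-SVP in the gas phase, and a barrier is counted from the minimum at the reactant end of the path.

At the geometry's own level the ring closure has a 16.1 kcal/mol barrier in electronic energy above the minimum at the reactant end of the path at B3LYP-D3(BJ)/def2-SVP in the gas phase. Across the whole step the same level gives a reaction energy of -25.6 kcal/mol in electronic energy between the minima at the two ends of the path at B3LYP-D3(BJ)/def2-SVP in the gas phase.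

Next come the two levels built on the second functional, taken by basis set. The calculation finds a 15.1 kcal/mol barrier in electronic energy above the minimum at the reactant end of the path at PBE0-D3(BJ)/def2-SVP//B3LYP-D3(BJ)/def2-SVP in the gas phase. As for the shift, set against B3LYP-D3(BJ)/def2-SVP, PBE0-D3(BJ)/def2-SVP//B3LYP-D3(BJ)/def2-SVP moves the barrier, counted from the minimum at the reactant end of the path, by 1.0 kcal/mol, which counts as about the same, both in electronic energy in the gas phase. The step as a whole has a reaction energy of -30.2 kcal/mol in electronic energy between the minima at the two ends of the path at PBE0-D3(BJ)/def2-SVP//B3LYP-D3(BJ)/def2-SVP in the gas phase. The other basis set leads to a 15.4 kcal/mol barrier in electronic energy above the minimum at the reactant end of the path at PBE0-D3(BJ)/def2-TZVP//B3LYP-D3(BJ)/def2-SVP in the gas phase. Here, set against B3LYP-D3(BJ)/def2-SVP, PBE0-D3(BJ)/def2-TZVP//B3LYP-D3(BJ)/def2-SVP moves the barrier, counted from the minimum at the reactant end of the path, by 0.7 kcal/mol, which counts as about the same, both in electronic energy in the gas phase. The companion figure is a reaction energy of -27.7 kcal/mol in electronic energy between the minima at the two ends of the path at PBE0-D3(BJ)/def2-TZVP//B3LYP-D3(BJ)/def2-SVP in the gas phase.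

Then the third functional, again in two basis sets. The closure now shows an 18.5 kcal/mol barrier in electronic energy above the minimum at the reactant end of the path at ωB97X-D/def2-SVP//B3LYP-D3(BJ)/def2-SVP in the gas phase. In this case, set against B3LYP-D3(BJ)/def2-SVP, ωB97X-D/def2-SVP//B3LYP-D3(BJ)/def2-SVP raises the barrier, counted from the minimum at the reactant end of the path, by 2.4 kcal/mol, both in electronic energy in the gas phase. With it goes a reaction energy of -29.5 kcal/mol in electronic energy between the minima at the two ends of the path at ωB97X-D/def2-SVP//B3LYP-D3(BJ)/def2-SVP in the gas phase. The remaining level yields a 19.3 kcal/mol barrier in electronic energy above the minimum at the reactant end of the path at ωB97X-D/def2-TZVP//B3LYP-D3(BJ)/def2-SVP in the gas phase, alongside a reaction energy of -26.4 kcal/mol in electronic energy between the minima at the two ends of the path at ωB97X-D/def2-TZVP//B3LYP-D3(BJ)/def2-SVP in the gas phase. Set against B3LYP-D3(BJ)/def2-SVP, ωB97X-D/def2-TZVP//B3LYP-D3(BJ)/def2-SVP raises the barrier, counted from the minimum at the reactant end of the path, by 3.3 kcal/mol, both in electronic energy in the gas phase.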